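`c1ccc([C:3]([CH:9]=[C:5]=[O:1])=[O:8])cc1.C1COC([CH:10]=[O:7])O1`

The bonds to be made are O8-C10 and C5-O7, and their atoms carry these labels in the reaction as drawn, `c1ccc([C:3]([CH:9]=[C:5]=[O:1])=[O:8])cc1.C1COC([CH:10]=[O:7])O1>>c1ccc([C:3]2=[CH:9][C:5](=[O:1])[O:7][C@@H:10](C3OCCO3)[O:8]2)cc1`. As drawn, from left to right, this step is a [4+2] cycloaddition of an alpha-oxoketene with a carbonyl compound to a 1,3-dioxin-4-one.

One molecule, `[O:1]=[C:5]=[CH:9][C:3](=[O:8])c1ccccc1`, holds a chain of three carbons. C3 carries a phenyl group and is doubly bonded to O8; it is singly bonded to C9, which bears one hydrogen; C9 is doubly bonded to C5, and C5 is doubly bonded to O1. The four atoms O8, C3, C9 and C5 make up the span whose two ends, O8 and C5, take up the partner. That partner, `[O:7]=[CH:10]C1OCCO1`, is an aldehyde: C10 bears one hydrogen, is doubly bonded to O7, and is attached to the carbon of a five-membered dioxolane ring that lies between the two ring oxygens.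

O8 bonds to C10, and O7 bonds to C5. Along the span, O8-C3 drops to a single bond, C3-C9 rises to a double bond, and C9-C5 drops to a single bond. In the aldehyde, C10-O7 drops to a single bond. Neither the phenyl ring nor the dioxolane ring has a bond that changes as drawn.

The product, `[O:1]=[C:5]1[CH:9]=[C:3](c2ccccc2)[O:8][C@H:10](C2OCCO2)[O:7]1`, contains a new six-membered ring of O8, C3, C9, C5, O7 and C10. In it, C3 bears the phenyl group, C5 is a lactone carbon with O1 drawn doubly bonded to it, and C10 is a stereocentre bearing hydrogen, the dioxolane ring and the two ring oxygens O7 and O8.

Geometries from B3LYP-D3(BJ)/def2-SVP; on them electronic energies in the gas phase, barriers from the complex of the two partners. The barriers here count from the complex to which the two molecules first bind: at B3LYP-D3(BJ)/def2-SVP it lies 9.4 kcal/mol below them, and from them the barrier would read -4.2 kcal/mol, a negative number. The depth of the complex is no sharp number here: in a double-zeta basis close partners borrow each other's basis functions, and that lowers both the complex and the transition state by a few kcal/mol against the separated molecules. This step's barrier reads 5.2 kcal/mol at B3LYP-D3(BJ)/def2-SVP and 9.0 kcal/mol at ωB97M-V/def2-TZVP, a move by +3.8 kcal/mol. In its class, 248 steps computed alike, the same change comes to +3.2 kcal/mol in the median and to between +2.1 kcal/mol and +3.8 kcal/mol in eight of ten: this step lies at the upper edge of that span. The barrier at B3LYP-D3(BJ)/def2-SVP with the class's median added came within 1.1 kcal/mol of the barrier at ωB97M-V/def2-TZVP in eight of ten or more of these steps: allow for as much on a next step of the class. This step's own sum, 8.4 kcal/mol, misses its barrier at ωB97M-V/def2-TZVP by 0.6 kcal/mol: within the allowance; with nothing added the two barriers lie 3.8 kcal/mol apart; this step is itself among the 248 steps counted.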